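A: Look at the groups on the reacting atoms in `[nH]1cc2nc(nc-2nc1)C1CC[N:1](CC1)CCC[CH2:6][Br:8]>>[Br-:8].[nH]1cc2-c(nc(C3CC[N+:1]4([CH2:6]CCC4)CC3)n2)nc1`. N1 is a ring nitrogen with three carbon neighbours. One of these heads a chain whose terminal carbon is C6, and C6 bears Br8.

B: Which bonds have to change?

A: Two of them. C6-N1 forms and Br8-C6 breaks. In the product N1 bears a positive charge and Br8 is bromide. The new ring in the product has five members.

B: How would you name the step?

A: In kind, the step is a displacement of bromide by an amine of the same chain, which closes a ring.

B: What would one expect from the structures alone?

A: The forecaster reasoned that the developing charges would have only their mutual attraction for support. That should raise the barrier. The forecaster argued that a good amine nucleophile, a good leaving group and a primary carbon should lower it again.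

B: And the shape of the transition state?

A: A late transition state was expected, with the breaking bond strongly stretched and the forming bond fairly short.

B: Let us see the geometry, then. How long are the two bonds?

A: The computed structure shows lengths of 2.11 Å for C6-N1 and 2.51 Å for Br8-C6 at the saddle. Two outer values go beside them: a Br8-C6 distance of 1.96 Å in the path's first minimum and a C6-N1 distance of 1.52 Å in the path's last minimum.

B: Take the forming bond on its own.

A: The blind guess of 2.05 Å for C6-N1 at the saddle point lay 0.06 Å too short.

B: And the breaking one?

A: The guess of 2.60 Å for Br8-C6 was 0.09 Å too long.

B: How much bonding goes with those distances?

A: Bond orders are Wiberg values, from GFN2-xTB. These distances go with a bond order of 0.31 for C6-N1 in the transition structure and a bond order of 0.55 for Br8-C6. The transition state thus lies earlier than the forecaster expected.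

B: How high is the barrier?

A: The origin of both energies and geometries is the neural network potential OrbMol v2. Energies are gas-phase free energy (Grimme's treatment of low modes, at 298 K and 1 atm), counted from the minimum on the reactant side, unless noted. The calculation finds a barrier of 22.1 kcal/mol. The path began from one initial conformer.

B: Now the forecast figure for that climb.

A: The blind forecast of 24.0 kcal/mol for the barrier came out 1.9 kcal/mol too high.

B: What about the step as a whole?

A: For the whole step, the figure is a 4.5 kcal/mol reaction energy from start to end of the path, the products lying together as an ion pair. The potential mimics ωB97M-V/def2-TZVPD. The reaction energy is uphill only because nothing solvates the ions in the gas phase: in a polar solvent such a ring closure runs downhill, to the ammonium salt.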